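The thinking starts from the drawing alone: `CO[C@@:5]1(c2ccncc2)[CH:9]=[CH:7][C:1]1=O>>CO/[C:5](c1ccncc1)=[CH:9]/[CH:7]=[C:1]=O`. The forecaster reasoned that a four-membered ring would open here to gain a conjugated system. The step drawn here, read from left to right, is an electrocyclic ring opening of a cyclobutenone to a vinylketene.

What can be read off the drawing itself, before anything is assumed? The ring is made up of C1, C5, C9 and C7. C1 is the carbonyl carbon, C5 carries the methoxy group and the pyridyl ring, and C7 and C9 share the drawn double bond. Going from left to right, C1-C5 breaks, C7-C9 drops to a single bond, C1-C7 rises to a double bond and C9-C5 rises to a double bond.

What would the groups on C5 do to the height of the barrier? The forecaster thought the methoxy group would stabilise positive character at C5 as C1-C5 stretched. The forecaster expected the pyridyl ring to add conjugation with the new double bond at C5. The forecaster argued that the carbonyl at C1 would polarise the breaking bond, and that this should lower the barrier. The forecaster concluded that the barrier should come in somewhat below that of the unsubstituted ring.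

And where on the path would the saddle point lie? The forecaster judged that the opening of the ring and the gained conjugation would roughly balance the loss of a ketone for a ketene and the loss of one sigma bond. The opening was thought to be exothermic or near thermoneutral. That should make the transition state central, near the middle of the path. The breaking bond would then be stretched well beyond its reactant length, and it would still be far from separated.

That leaves three things to test, and a sceptic first asks how the energies are to be counted. Here, energies are given in electronic energy at ωB97M-V/def2-TZVP//B3LYP-D3(BJ)/def2-SVP in the gas phase, unless something else is named, and a barrier is counted from the minimum at the reactant end of the path.

What does the opening yield between its two ends? The calculation gives a -5.1 kcal/mol reaction energy in electronic energy between the minima at the two ends of the path at ωB97M-V/def2-TZVP//B3LYP-D3(BJ)/def2-SVP in the gas phase.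

How many stages does the way from ring to open chain take? The path has a single stage.

How high, then, is the pass? The optimised transition state stands at a barrier of 25.0 kcal/mol in electronic energy above the minimum at the reactant end of the path at ωB97M-V/def2-TZVP//B3LYP-D3(BJ)/def2-SVP in the gas phase. The blind forecast of 25.0 kcal/mol for the barrier in electronic energy above the minimum at the reactant end of the path at ωB97M-V/def2-TZVP//B3LYP-D3(BJ)/def2-SVP in the gas phase was exactly right, which counts as a hit.

Next comes the bond that has to go, and its geometry can be checked at both ends of the climb. The optimised structures have C1-C5 measuring 1.60 Å at the reactant end of the path and C1-C5 measuring 2.14 Å at the transition state. The forecast of 2.10 Å for C1-C5 was 0.04 Å too short, which counts as a hit.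

A distance describes one bond in isolation, and the other three bonds still have to be heard, which takes a second gauge: by bond order is meant the Wiberg bond order in the IAO basis, by charge the IAO charge, at B3LYP-D3(BJ)/def2-SVP. The saddle point has C1-C5 with a bond order of 0.36 at the transition state, and C1-C5 has made 61% of its change in bond order. The three other bonds on the list appear there as C1-C7 with a bond order of 1.30, C9-C5 with a bond order of 1.23 and C7-C9 with a bond order of 1.48.

One question remains, the position of the saddle point on the path. The blind forecast that the transition state would be central does not hold: the transition state is late.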